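The bonds to make and break are named by the labels of `C/[N:1]=[CH:7]/O.C=[CH:2][O:5]C>>C=[CH:2][N:1](C)[C@H:7](O)[O:5]C`: C2-N1 and O5-C7 are made, and C2-O5 is broken. This step is classed by the bonds that change in it: a carbon-nitrogen bond forms, a carbon-oxygen bond forms, a carbon-oxygen bond breaks and a carbon-nitrogen double bond becomes a single bond; the other members are steps that start from two molecules, taken from a public data set and computed anew, that share this pattern. For the class it counts which bonds change and which of them share an atom, nothing else in the molecules; no member has more than 10 non-hydrogen atoms. One partner, `C/[N:1]=[CH:7]/O`, is a formimidic acid with a methyl group on nitrogen: N1 carries that methyl and is double-bonded to C7, and C7 carries a hydrogen and a hydroxyl group. The other, `C=[CH:2][O:5]C`, is methyl vinyl ether: C2 is the inner carbon of the vinyl group, with a hydrogen and a methylene end on it, and O5 links C2 to a methyl group. The vinyl group passes from O5 to N1, and the methoxy group passes from C2 to C7. At the saddle point the reacting atoms N1, C2, O5 and C7 form a ring of four atoms. C7-N1 drops to a single bond. In the product, `C=[CH:2][N:1](C)[C@H:7](O)[O:5]C`, N1 bears the methyl group, the vinyl group and C7, while C7 bears a hydrogen, the hydroxyl group, the methoxy group through O5, and N1, which makes it a stereocentre as drawn. On geometries from B3LYP-D3(BJ)/def2-SVP throughout: electronic energies in the gas phase, with barriers from the separated molecules. This step's barrier reads 63.5 kcal/mol at B3LYP-D3(BJ)/def2-SVP and 66.9 kcal/mol at ωB97M-V/def2-TZVP, a move by +3.4 kcal/mol. Of its class 70 steps are computed alike: for them that move has a median of +4.3 kcal/mol, and eight of ten lie between +2.3 kcal/mol and +7.9 kcal/mol: this step lies inside that span. For a next step computed alike expect the barrier at ωB97M-V/def2-TZVP within 3.6 kcal/mol of its barrier at B3LYP-D3(BJ)/def2-SVP plus the class's median: eight of ten or more of the counted steps lay inside. This step itself: 63.5 kcal/mol at B3LYP-D3(BJ)/def2-SVP against 66.9 kcal/mol at ωB97M-V/def2-TZVP, 3.4 kcal/mol apart; with the median added 67.8 kcal/mol, 0.9 kcal/mol apart: within the allowance. This step belongs to the 70 steps counted.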